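What sits on and beside the reacting atoms in `CC(C)[C@@H]1[C@@H](C)[C@@H:2]2[CH:4]=[N:7][C@H:1]1[N:6]=[N:5]2>>CC(C)[C@@H]1[C@@H](C)[CH:2]=[CH:4][N:7]=[CH:1]1.[N:5]#[N:6]`? C1 carries N7 and N6, and its remaining ring neighbour is the carbon with the isopropyl group. C2 carries C4 and N5, and its remaining ring neighbour is the carbon with the methyl group. The main ring of the reactant has six members, one of them a nitrogen. N5 and N6 are joined by a double bond and bridge C1 and C2 across that ring.

The step drawn here, read from left to right, is a retro-Diels-Alder loss of dinitrogen from the bridged adduct of an azine and an alkene or allene.

Which bonds have to change? C2-N5 and N6-C1 break, so N5 and N6 depart as dinitrogen. N5-N6 rises to a triple bond. C2-C4 rises to a double bond, C1-N7 rises to a double bond, and N7-C4 drops to a single bond.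

What can be foreseen from the structures alone? The forecaster reasoned that the strong triple bond of dinitrogen and the gain of conjugation in the ring would drive the reaction. The barrier should come from stretching both carbon-nitrogen bonds roughly synchronously, and the growing conjugation should ease it. The forecaster thought the alkyl groups would act as spectators.

Before any number, which energy and which zero are meant? Unless something else is named, an energy here is an electronic energy at ωB97M-V/def2-TZVP on geometries from B3LYP-D3(BJ)/def2-SVP in the gas phase and a barrier is counted from the reactant at its lowest located minimum.

How high is the saddle point, then? The calculation gives a 12.2 kcal/mol barrier at ωB97M-V/def2-TZVP//B3LYP-D3(BJ)/def2-SVP in the gas phase, in electronic energy, above the reactant at its lowest located minimum. The blind forecast of 24.0 kcal/mol for the barrier in electronic energy above the reactant at its lowest located minimum at ωB97M-V/def2-TZVP//B3LYP-D3(BJ)/def2-SVP in the gas phase was 11.8 kcal/mol too high.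

Does the number change if the count starts elsewhere? The path's own reactant end offers a second zero, and there the climb comes out as a 10.8 kcal/mol barrier at ωB97M-V/def2-TZVP//B3LYP-D3(BJ)/def2-SVP in the gas phase, in electronic energy, above the minimum at the reactant end of the path.

What happens to the figure under other methods? On the geometries optimised at B3LYP-D3(BJ)/def2-SVP, the saddle point's and those of the minima on both sides, the barrier in electronic energy above the reactant at its lowest located minimum in the gas phase comes to 8.2 kcal/mol at B3LYP-D3(BJ)/def2-SVP, 7.3 kcal/mol at B3LYP-D3(BJ)/def2-TZVP, 10.8 kcal/mol at M06-2X/def2-TZVP, 12.1 kcal/mol at PBE0-D3(BJ)/def2-SVP and 12.2 kcal/mol at ωB97M-V/def2-TZVP. Each of these can be checked against the level that produced the geometries. With the functional kept, set against B3LYP-D3(BJ)/def2-SVP, B3LYP-D3(BJ)/def2-TZVP//B3LYP-D3(BJ)/def2-SVP moves the barrier, counted from the reactant at its lowest located minimum, by 0.9 kcal/mol: the two values count as about the same; both barriers are in electronic energy in the gas phase. A change of functional is the next test: set against B3LYP-D3(BJ)/def2-SVP, M06-2X/def2-TZVP//B3LYP-D3(BJ)/def2-SVP raises the barrier, counted from the reactant at its lowest located minimum, by 2.6 kcal/mol; both barriers are in electronic energy in the gas phase. The third comparison stays with the original basis set: set against B3LYP-D3(BJ)/def2-SVP, PBE0-D3(BJ)/def2-SVP//B3LYP-D3(BJ)/def2-SVP raises the barrier, counted from the reactant at its lowest located minimum, by 3.9 kcal/mol; both barriers are in electronic energy in the gas phase.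

What of the medium? Two continuum treatments of one solvent come first: at B3LYP-D3(BJ)/def2-SVP, in electronic energy, a conductor-like polarizable continuum model of toluene in place of the gas phase raises the barrier, counted from the reactant at its lowest located minimum, by 1.1 kcal/mol, and at B3LYP-D3(BJ)/def2-SVP, in electronic energy, the SMD (solvation model based on density) continuum model of toluene in place of the gas phase raises the barrier, counted from the reactant at its lowest located minimum, by 1.2 kcal/mol. The second solvent receives the same two treatments: at B3LYP-D3(BJ)/def2-SVP, in electronic energy, a conductor-like polarizable continuum model of acetonitrile in place of the gas phase raises the barrier, counted from the reactant at its lowest located minimum, by 1.9 kcal/mol, and at B3LYP-D3(BJ)/def2-SVP, in electronic energy, the SMD (solvation model based on density) continuum model of acetonitrile in place of the gas phase raises the barrier, counted from the reactant at its lowest located minimum, by 2.4 kcal/mol.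

Where does the step lead? The path ends with a -34.6 kcal/mol reaction energy at ωB97M-V/def2-TZVP//B3LYP-D3(BJ)/def2-SVP in the gas phase, in electronic energy, between the minima at the two ends of the path. Another level gives a -32.0 kcal/mol reaction energy at B3LYP-D3(BJ)/def2-SVP in the gas phase, in electronic energy, between the minima at the two ends of the path. Full separation brings a -31.8 kcal/mol reaction energy at ωB97M-V/def2-TZVP//B3LYP-D3(BJ)/def2-SVP in the gas phase, in electronic energy, between the separate, relaxed molecules of the two sides. The blind forecast of -45.0 kcal/mol for the reaction energy in electronic energy between the separate, relaxed molecules of the two sides at ωB97M-V/def2-TZVP//B3LYP-D3(BJ)/def2-SVP in the gas phase was 13.2 kcal/mol too low.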